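Start with what sits on the reacting atoms, and keep the reaction in front of you: `C[SiH:4](C)[C@H:3]1[CH:1]=[CH:9][CH:5]=[C:7]1c1ccccc1>>C[SiH:4](C)[C@@:7]1(c2ccccc2)[CH:3]=[CH:1][CH:9]=[CH:5]1`. What do you see at C3? A ring carbon carrying one hydrogen and a dimethylsilyl group, that is, the silicon Si4 with two methyl groups and one hydrogen of its own. And right next to C3 in the ring? That is C7, and the group on C7 is a phenyl group. The other three ring atoms, C1, C9 and C5, each carry one hydrogen. As drawn, from left to right, this step is a [1,5]-sigmatropic shift of a silyl group around a cyclopentadiene ring.

Now read round the ring of the reactant, which has five carbon atoms. C3 is joined to C1, C9-C1 is a double bond, C5-C9 is a single bond, C7-C5 is a double bond, and C7 is joined back to C3. So the reactant has two ring double bonds, and C3 stands between them as the one ring carbon with four single bonds.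

What has to change? Si4-C7 forms. Si4-C3 breaks. Si4 is the atom common to both, and it passes from C3 to its ring neighbour C7, taking its two methyl groups and its hydrogen along. Four ring bonds change as well. C3-C1 rises to a double bond. C5-C9 rises to a double bond. C7-C5 drops to a single bond. C9-C1 drops to a single bond.

Where does that leave the product? Look at C7: it now carries the dimethylsilyl group and the phenyl group on one carbon, and it has become the ring carbon with four single bonds. Look at C3: it keeps its hydrogen and now stands in a double bond to C1. The second double bond of the product joins C9 and C5, and C1 and C9 are linked by a single bond. The ring still has five carbon atoms and two double bonds. The phenyl group stays on C7, and C1, C9 and C5 keep their hydrogens.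

How far a bond has come means the share that it has made of its change in Wiberg bond order between the path's two ends; energies are electronic, at B3LYP-D3(BJ)/def2-SVP, in the gas phase, counted from the minimum at the reactant end of the path. The step has a barrier of 17.4 kcal/mol and a reaction energy of +7.2 kcal/mol. At the saddle point Si4-C7 measures 2.23 Å (bond order 0.36) and Si4-C3 measures 2.21 Å (bond order 0.39). On the mean the two forming and breaking bonds have come 51% of their way at the saddle point; the 152 steps of its class computed alike show a median of 51%, eight of ten between 49% and 54%: this step lies inside that span. Up to a reaction energy of +1.4 kcal/mol, their median, these steps make up the half with the lower reaction energies, with saddle points at a median of 50%; the other half at 52%: in this class the bonds have come less far at the saddle points of the steps with the lower reaction energies; this step is of the half with the higher reaction energies. The 87 classes computed alike, cut in three by their median reaction energies: in the most downhill third (-107.9 kcal/mol to -31.5 kcal/mol) the classes' saddle points lie at a median of 27%, in the middle third at 39%, in the third at the uphill end (-9.5 kcal/mol to +39.7 kcal/mol) at 51%; this step's class, at +1.4 kcal/mol, is of the last third; for related steps textbooks know this direction, the more downhill the earlier the saddle point, as the Hammond postulate. Within 3 points of the median of this step's class: there lie eight of ten or more of its steps, and so much a next step of the class has to allow for; less far the lower that next step's reaction energy.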